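Which of the two new carbon-carbon bonds is the shorter at the transition state when the substrate meets the furan? Let us put the step on the board: `C[C@@]12[C@H](CCC([C@H]1C/[CH:1]=[CH:9]/C(c1ccccc1)=O)=C)[C@@](C)([C@@H](CC2)O)CO.[cH:6]1[cH:5][cH:7][cH:4]o1>>C1([C@H]([C@@]2(C)[C@@H]([C@@](C)([C@H](O)CC2)CO)CC1)C[C@@H:1]1[C@H:4]2O[C@H:6]([CH:5]=[CH:7]2)[C@H:9]1C(=O)c1ccccc1)=C`.

This is a Diels-Alder reaction.

We read the structures slowly. In the substrate, C1 and C9 share a double bond. C9 carries a benzoyl group, attached through its carbonyl carbon, and C1 carries a methylene linker to a fused ring system. That ring system also bears two hydroxyl groups and an exocyclic methylene, on atoms without labels. In the furan, C4 and C6 are the two carbons attached to the oxygen, and C7 and C5 link them.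

What must change? C1-C4 forms and C9-C6 forms. C1-C9 falls to a single bond, C4-C7 and C5-C6 drop to single bonds, and C7-C5 becomes a double bond. In the product the oxygen bridges C4 and C6.

The two carbons of the substrate's double bond differ: the benzoyl group stands on C9 and the linker on C1. Do the two new bonds look alike at the saddle point? How far has each one changed? Which partner gives electrons?

For what comes next, GFN2-xTB supplied the Wiberg bond orders and the charges. The origin of the energies and coordinates is a neural network potential, OrbMol v2. The potential was trained to match ωB97M-V/def2-TZVPD. Geometries and energies both include a correction from a small network trained on related steps at the potential's target DFT level.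

C1-C4 at the saddle, 1.98 Å, is shorter than C9-C6, 2.29 Å. For the two new bonds the calculation gives a bond order of 0.44 for C1-C4 at the saddle point and a bond order of 0.26 for C9-C6. The substrate's old double bond stands at a bond order of 1.41 for C1-C9. And the furan ring? The computed values there are a bond order of 1.27 for C4-C7, a bond order of 1.54 for C7-C5 and a bond order of 1.34 for C5-C6.

Which way has charge moved between the partners? The furan has given up electron density at the saddle point, and the substrate has taken up electron density at the transition state.

Now we turn to the height of the climb and to where the step ends. For the energies that come now, barriers count from the separate molecules, as gas-phase electronic energy. How high is it? For this step the calculation shows an 18.5 kcal/mol barrier. And the other side of the step? On the board goes an energy of reaction of -12.4 kcal/mol between the separate, relaxed molecules of the two sides. The barrier belongs to a single initial conformer. The carbonyl group on the alkene lies away from the diene (exo), and the other approach is not told here.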